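Two bonds have to be made in `O=[C:2]=[C:5](F)F.CC(C)(F)[C:1]#[CH:7]>>CC(C)(F)[C:1]1=[CH:7][C:2](=O)[C:5]1(F)F`: C5-C1 and C2-C7. Read the labels with me. C2 is the ketene carbon that holds the oxygen, C5 holds the two fluorines, C1 holds the carbon with the fluorine and the two methyl groups, and C7 holds the hydrogen. What else changes? C5-C2 drops to a single bond, and C7-C1, triple in the alkyne, stands double in the product. C1, C7, C2 and C5 then make a four-membered ring. As drawn, from left to right, this step is a [2+2] cycloaddition of a ketene with an alkyne to a cyclobutenone.

That leaves you two questions. How high does the saddle point stand above the two separated molecules, and how far does that number differ from one level to the next? The saddle point and the minima on both sides were optimised at B3LYP-D3(BJ)/def2-SVP, and each of the other levels you meet today is a single point on those geometries. Here the level is B3LYP-D3(BJ)/def2-SVP in the gas phase, energies are told in electronic energy and a barrier is measured from the separated molecules, save where something else is named.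

Start at the geometry's own level. The calculation gives a barrier that comes to 2.5 kcal/mol in electronic energy above the separated molecules at B3LYP-D3(BJ)/def2-SVP in the gas phase. For the whole step you get a reaction energy of -77.5 kcal/mol in electronic energy between the separate, relaxed molecules of the two sides at B3LYP-D3(BJ)/def2-SVP in the gas phase.

Now the single points, beginning with M06-2X/6-31G(d). Here you find a barrier that comes to 3.8 kcal/mol in electronic energy above the separated molecules at M06-2X/6-31G(d)//B3LYP-D3(BJ)/def2-SVP in the gas phase. The two sides of the step stand apart by a reaction energy of -80.2 kcal/mol in electronic energy between the separate, relaxed molecules of the two sides at M06-2X/6-31G(d)//B3LYP-D3(BJ)/def2-SVP in the gas phase. Set against B3LYP-D3(BJ)/def2-SVP, M06-2X/6-31G(d)//B3LYP-D3(BJ)/def2-SVP raises the barrier, counted from the separated molecules, by 1.3 kcal/mol; both barriers are in electronic energy in the gas phase.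

What happens when the basis set changes, as in M06-2X/6-311+G(d,p)? You read a barrier that comes to 6.0 kcal/mol in electronic energy above the separated molecules at M06-2X/6-311+G(d,p)//B3LYP-D3(BJ)/def2-SVP in the gas phase. The whole step comes out with a reaction energy of -74.7 kcal/mol in electronic energy between the separate, relaxed molecules of the two sides at M06-2X/6-311+G(d,p)//B3LYP-D3(BJ)/def2-SVP in the gas phase. Set against B3LYP-D3(BJ)/def2-SVP, M06-2X/6-311+G(d,p)//B3LYP-D3(BJ)/def2-SVP raises the barrier, counted from the separated molecules, by 3.5 kcal/mol; both barriers are in electronic energy in the gas phase.

Next, another functional, on the basis set of the geometry: ωB97X-D/def2-SVP. The calculation now has a barrier that comes to 6.0 kcal/mol in electronic energy above the separated molecules at ωB97X-D/def2-SVP//B3LYP-D3(BJ)/def2-SVP in the gas phase. For the step as a whole, take a reaction energy of -83.4 kcal/mol in electronic energy between the separate, relaxed molecules of the two sides at ωB97X-D/def2-SVP//B3LYP-D3(BJ)/def2-SVP in the gas phase. Set against B3LYP-D3(BJ)/def2-SVP, ωB97X-D/def2-SVP//B3LYP-D3(BJ)/def2-SVP raises the barrier, counted from the separated molecules, by 3.5 kcal/mol; both barriers are in electronic energy in the gas phase.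

And the remaining level, ωB97M-V/def2-TZVP? It yields a barrier that comes to 7.3 kcal/mol in electronic energy above the separated molecules at ωB97M-V/def2-TZVP//B3LYP-D3(BJ)/def2-SVP in the gas phase. Beside that barrier stands a reaction energy of -76.1 kcal/mol in electronic energy between the separate, relaxed molecules of the two sides at ωB97M-V/def2-TZVP//B3LYP-D3(BJ)/def2-SVP in the gas phase. Set against B3LYP-D3(BJ)/def2-SVP, ωB97M-V/def2-TZVP//B3LYP-D3(BJ)/def2-SVP raises the barrier, counted from the separated molecules, by 4.8 kcal/mol; both barriers are in electronic energy in the gas phase.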